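The question: what does the step `C[C:5]#[CH:1].C[Si](C)(C)C[S:8][OH:9]>>C[Si](C)(C)C[S@@:8](/[CH:1]=[CH:5]/C)=[O:9]` do, bond by bond, and how high is its barrier?

C5-H9 and C1-S8 have to form, and O9-H9 has to break. The step drawn here, read from left to right, is a syn addition of a sulfenic acid to an alkyne over five centres, giving the vinyl sulfoxide. Partner A is `[CH:1]#[C:5]C`, which bears C1 and C5, and partner B is `C[Si](C)(C)C[S:8][OH:9]`, which bears H9, S8 and O9. In the drawing, C1 is the alkyne carbon that carries a hydrogen, and C5 is the alkyne carbon that carries the methyl group. S8 carries a methylene group that leads on to the trimethylsilyl group, and it is bonded to O9, which holds H9. In the product, a double bond joins C1 and C5 where the triple bond stood, the S8-O9 single bond has become a double bond, C1 is attached to S8, and C5 holds the former H9 beside its methyl group. H9 has to pass from O9 to C5, and S8 has to attach to C1, the other end of the triple bond.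

Several questions are open. Does an intermediate separate these changes? How far has each bond come at the saddle point? Which partner gives electrons? Bond orders are Wiberg bond orders in the IAO basis and charges are IAO charges, at B3LYP-D3(BJ)/def2-SVP.

As to the passage itself, along the path the bonds change in one stage. The transfer of H9 comes next: along the path O9-H9 and C5-H9 change together, and at the transition state, O9-H9 and C5-H9 are about equally far along.

The optimised saddle structure has C5-H9 at 1.46 Å and C1-S8 at 2.34 Å and O9-H9 at 1.15 Å at the transition state. The path starts from O9-H9 at 0.98 Å at the reactant end of the path and reaches C5-H9 at 1.10 Å at the product end of the path and C1-S8 at 1.81 Å. The saddle point has a single imaginary frequency of 826i cm-1. Which bonds carry that motion? C5-H9 makes up 56% of the stretching of the three forming and breaking bonds in the imaginary mode, O9-H9 makes up 43% of the stretching of the three forming and breaking bonds in the imaginary mode and C1-S8 makes up 1% of the stretching of the three forming and breaking bonds in the imaginary mode.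

How far has each bond travelled toward its final order? C5-H9 has made 36% of its change in bond order at the transition state, C1-S8 has made 46% of its change in bond order and O9-H9 has made 37% of its change in bond order. Where between reactant and product does this structure lie? On average the three forming and breaking bonds stand at 39% of their change in bond order, and the saddle point is early.

As for the electrons, partner B has given up 0.17 e of charge at the transition state, and partner A has taken up 0.17 e of charge at the transition state. At the sulfur, the path runs from a charge of 0.32 e on S8 at the reactant end of the path to a charge of 0.62 e on S8 at the transition state. Do the frontier orbitals single out one direction? The gap from the HOMO of partner A to the LUMO of partner B at B3LYP-D3(BJ)/def2-SVP, 7.1 eV, and the gap from the HOMO of partner B to the LUMO of partner A at B3LYP-D3(BJ)/def2-SVP, 7.3 eV, are about the same.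

What remains is the energy. For these numbers, the level is ωB97M-V/def2-TZVP//B3LYP-D3(BJ)/def2-SVP in the gas phase, the energies are given in electronic energy and a barrier is counted from the complex of the two partners, unless something else is named. What does it cost to bend each partner into shape? The electronic distortion energy of partner A at B3LYP-D3(BJ)/def2-SVP in the gas phase, 18.7 kcal/mol, and that of partner B, 18.5 kcal/mol, are about the same. The 18.7 kcal/mol of electronic energy to distort partner A, the 18.5 kcal/mol of electronic energy to distort partner B and the electronic interaction energy of -27.6 kcal/mol between them add up to the barrier of 9.6 kcal/mol in electronic energy above the separated molecules at B3LYP-D3(BJ)/def2-SVP in the gas phase. For the step itself, the calculation gives a 22.4 kcal/mol barrier in electronic energy above the complex of the two partners at ωB97M-V/def2-TZVP//B3LYP-D3(BJ)/def2-SVP in the gas phase. Where does the step end? It ends with a reaction energy of -24.3 kcal/mol in electronic energy between the minima at the two ends of the path at ωB97M-V/def2-TZVP//B3LYP-D3(BJ)/def2-SVP in the gas phase.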